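`s1[c:5]([c:6]([cH:9]c1-c1ccccc1)-[c:7]1[cH:8]cc[cH:3][c:4]1[O:11][CH2:1]CCC)C(O)=[O:2]`

I start with the rings. A benzene ring and a thiophene are joined by a single bond, C7-C6.

`s1[c:5]([c:6]([cH:9]c1-c1ccccc1)-[c:7]1[cH:8]cc[cH:3][c:4]1[O:11][CH2:1]CCC)C(O)=[O:2]`

That bond is my moving part. The motion is the passage of two joined aromatic rings through a common plane. Now I list what sits around it. Of the four atoms beside the axis, C4 bears an ether oxygen, C8 bears a hydrogen, C5 bears an acyl carbon and C9 bears a hydrogen. A phenyl ring hangs on the thiophene, at the atom bonded to C9. A neural network potential named OrbMol v2 supplied energies and coordinates.

The forecaster took the route through the plane as the easier of the flat forms, because it kept the butoxy group and the acid on opposite sides. The butoxy oxygen then sat beside H9, a mild contact that was perhaps even slightly attractive, with the oxygen's lone pairs facing a polarised ring hydrogen. The real cost of flattening, in that reading, was H8 pressing against the acid on C5. The forecaster saw relief in the splayed outer bonds of the thiophene, in the acid twisting out of the ring plane and in bending ring angles. Against this, a twisted acid lost some conjugation, and a weak contact in the starting form, between the acid hydrogen and the ether oxygen or the benzene ring, was lost on the way to flat. Some conjugation gained between the rings at planarity offset a little of that. The forecaster settled on a barrier above that of a plain biaryl but far from locked, with the acid holding the rings well twisted in the starting form.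

Now I turn to the calculation. The potential approximates ωB97M-V in def2-TZVPD. I read the geometry first. At the top of the barrier C4 faces C9 and C8 faces C5. The angle between the two ring planes reads 5° at the top of the barrier, against about 60° in the starting form and about 65° in the final form. The forecast of 55° for the twist at the start was about 5° too narrow. I check both edges. Where C4 passes C9, the nearest approach is O11···H9 at 2.01 Å. On the edge where C8 faces C5, the closest contact at the top of the barrier is H8···O2 at 1.97 Å. Then I look at the axis. C7-C6 comes to 1.50 Å at the top of the barrier, against 1.48 Å in the starting form and 1.48 Å in the final form. Then comes the energy. Gas-phase electronic energy is meant, counted from the first minimum. The calculation gives a barrier of 10.0 kcal/mol. The path was followed from one starting conformer. On the barrier the forecaster offered 5.5 kcal/mol, which is 4.5 kcal/mol too low. The end minus the start is 0.1 kcal/mol, too little to call one the lower. I note one last motion. O11-C4 turns as well on the way. Only this passage was computed, not the one that brings C4 past C5.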